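In `C=[CH:6][C:8](C)([CH:5]=[O:2])[NH:9]C>>C=[CH:6][CH:5]([OH:2])/[C:8](C)=[N:9]/C` the bonds to be made are C5-C6 and O2-H9, and the bonds to be broken are C8-C6 and N9-H9. What changes in this step is this: a carbon-carbon bond forms, a hydrogen-oxygen bond forms, a carbon-carbon bond breaks, a hydrogen-nitrogen bond breaks, a carbon-nitrogen single bond becomes a double bond and a carbon-oxygen double bond becomes a single bond; the class of this step holds steps that start from one molecule, taken from a public data set and computed anew, that share one pattern of such changes with it. Membership goes by the changing bonds and by which of them share an atom, not by what else the molecule bears; the largest member has 10 non-hydrogen atoms. The starting material is an amino aldehyde built around C8, a carbon with no hydrogen: it carries a methyl group, the vinyl group through C6, the aldehyde through C5 and the methylamino group through N9. C6 is the inner carbon of the vinyl group, the one that bears a hydrogen and a double bond to the terminal methylene. C5 is the aldehyde carbon, with its hydrogen and its double bond to O2. N9 carries H9 and a methyl group. The vinyl group moves from C8 to C5 through C6, and H9 moves from N9 to O2. C5-O2 drops to a single bond and C8-N9 rises to a double bond. At the saddle point the reacting atoms H9, N9, C8, C6, C5 and O2 form a ring of six atoms. The product is an imine with an alcohol beside it: C5 now bears a hydroxyl group, the vinyl group and C8, and C8 bears a double bond to N9. Electronic energies in the gas phase, barriers from the minimum at the reactant end of the path; both levels on geometries from B3LYP-D3(BJ)/def2-SVP. At B3LYP-D3(BJ)/def2-SVP this step's barrier is 33.6 kcal/mol, at ωB97M-V/def2-TZVP 35.8 kcal/mol: a move by +2.2 kcal/mol. The 60 steps of its class computed alike show +4.8 kcal/mol in the median for that change, eight of ten between +2.3 kcal/mol and +8.0 kcal/mol: this step lies under the lower end of that span. With the median of the class added, the barrier at B3LYP-D3(BJ)/def2-SVP met the one at ωB97M-V/def2-TZVP within 3.2 kcal/mol in eight of ten or more of the counted steps; the same sum and allowance serve for a next step computed alike. Taken as it is, this step's barrier at B3LYP-D3(BJ)/def2-SVP misses the one at ωB97M-V/def2-TZVP by 2.2 kcal/mol; the sum with the median, 38.4 kcal/mol, is 2.6 kcal/mol off, within the allowance; on this step the median added makes the miss larger, not smaller; that allowance is the span's longer side from the median: a step can lie beyond the end nearer the median and within the allowance. The 60 steps counted include this step.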